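For the step `C[C:3]#[N+:5][O-:1].O=C/[CH:8]=[CH:4]/C(F)(F)F>>C[C:3]1=[N:5][O:1][C@H:4](C(F)(F)F)[C@H:8]1C=O`, which bonds change, and how high is its barrier?

Two bonds have to be made, C3-C8 and O1-C4, and none has to be broken outright; C3-N5 drops to a double bond and C8-C4 drops to a single bond. Both new bonds belong to the same step.

The partners as drawn show where these bonds come from. The nitrile oxide `C[C:3]#[N+:5][O-:1]` is a chain of three heavy atoms: C3 carries the methyl group and is triple-bonded to N5, which bears a formal positive charge, and N5 is joined to O1, which bears a formal negative charge. The alkene `O=C/[CH:8]=[CH:4]/C(F)(F)F` has C8 double-bonded to C4. C8 carries the formyl group and one hydrogen, C4 carries the trifluoromethyl group and one hydrogen, and the two groups stand trans across the double bond as drawn.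

The two ends of the chain meet the two ends of the double bond: C3 goes to C8, the carbon with the formyl group, and O1 goes to C4, the carbon with the trifluoromethyl group. At the saddle point the reacting atoms C3, N5, O1, C4 and C8 form a ring of five atoms, and the formyl C=O is s-trans to the reacting C8-C4 double bond.

The product `C[C:3]1=[N:5][O:1][C@H:4](C(F)(F)F)[C@H:8]1C=O` is a neutral five-membered ring. In it C3 is double-bonded to N5, N5 is singly bonded to O1, and O1 is singly bonded to C4; the formal charges on N5 and O1 are gone. C4 and C8 are stereocentres as drawn, and the methyl, formyl and trifluoromethyl groups stay as they were in the partners.

What remains is the height of the saddle point that joins these structures.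

Each number in a solvent rests on single points at the gas-phase geometries, in electronic energy at B3LYP-D3(BJ)/def2-SVP, and is set against the gas phase; the barrier is counted from the complex of the two partners; up to 0.5 kcal/mol counts as about the same. In the calculation the step has a barrier of 11.8 kcal/mol in the gas phase. The conductor-like model raises the barrier by 0.4 kcal/mol in acetonitrile and raises it by 0.2 kcal/mol in toluene: both count as about the same as in the gas phase. SMD raises the barrier by 0.4 kcal/mol in acetonitrile and raises it by 0.7 kcal/mol in toluene: the first counts as about the same as in the gas phase. Which of the two continuum models is used, the conductor-like one or SMD, moves the barrier by no more than 0.5 kcal/mol for either solvent. Charges are IAO charges. The labelled atoms are C3, the carbon bearing the methyl group, N5 and O1 of the nitrile oxide, and C8 and C4 of the alkene; at them C3-C8 and O1-C4 form, C3-N5 drops to a double bond and C8-C4 drops to a single bond. The labelled atoms bear about as much charge, whatever its sign, at the transition state as at the reactant end of the path. Of every 100 steps computed alike whose labelled atoms bear about as much charge, signs aside, at the transition state, acetonitrile in the conductor-like model lowers the barrier in 48, leaves it about the same in 35 and raises it in 17: this step is one of the 35 with about the same barrier; in SMD acetonitrile leaves this step's barrier about the same.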